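In the reaction `Fc1ccccc1[C@@H:3]1[CH:6]=[CH:9][CH2:8]1>>Fc1ccccc1/[CH:3]=[CH:6]/[CH:9]=[CH2:8]`, one group other than hydrogen sits on the reacting atoms: a phenyl ring on C3, with a fluorine on the ring carbon next to the point of attachment. As drawn, from left to right, this step is an electrocyclic ring opening of a cyclobutene.

What is the reactant? The molecule `Fc1ccccc1[C@@H:3]1[CH:6]=[CH:9][CH2:8]1` is a cyclobutene bearing an aryl group: a ring of four carbons with one double bond, joined by a single bond to a six-membered aromatic ring. Going round the four-membered ring, C3 is bonded to C6, C6 is double-bonded to C9, C9 is bonded to C8, and C8 is bonded to C3.

What does each of these four carbons carry? C3 carries the aryl group and one hydrogen, and as drawn it is the one stereocentre of the molecule. C6 and C9 are alkene carbons with one hydrogen each. C8 is a methylene carbon with two hydrogens and no other substituent. The fluorine stands on the aryl group, outside the four-membered ring.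

Which bonds change? One bond breaks: C3-C8 breaks, and the ring opens there. C3-C6 rises to a double bond. C9-C8 rises to a double bond. C6-C9 drops to a single bond. The aryl group and its fluorine hold no bond on this list, and they are drawn the same on both sides of the reaction.

What is new in the product? The molecule `[CH2:8]=[CH:9]/[CH:6]=[CH:3]/c1ccccc1F` is an open-chain diene with new double bonds at C3-C6 and C9-C8. The double bond at C3 is drawn trans, C3 bears the aryl group and one hydrogen, and C8 is a methylene end. The stereocentre of the reactant is gone.

Both barriers count from the reactant at its lowest located minimum, at B3LYP-D3(BJ)/def2-SVP, with geometries and harmonic frequencies of that level, as an ideal gas at 298.15 K and 1 atm; in this class one molecule passes through the saddle point. The Gibbs free energy of activation is the electronic barrier plus the changes in zero-point energy and thermal enthalpy, plus the entropy term, which is minus the temperature times the change in entropy. The barrier goes from 27.4 kcal/mol in electronic energy to 26.3 kcal/mol in free energy: by -1.1 kcal/mol. 208 reactions of the class are counted: their median correction is -1.8 kcal/mol, and four of five run from -2.5 kcal/mol to -1.3 kcal/mol; here it lies over that range. What to try on a further reaction of the class: take off 1.8 kcal/mol, allow a margin of 0.7 kcal/mol; at least four cases in five stayed inside that. Here: 25.6 kcal/mol with the median correction, 26.3 kcal/mol by the calculation: 0.7 kcal/mol apart, inside the margin; the margin is the longer of that range's two sides from the median, so a reaction beyond the end nearer the median can still lie inside it.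

How often such an estimate holds was counted on some computed cases of the class; for further cases it may hold less often.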